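In `CC[C@@:3]1(c2cccc(Cl)c2)[CH2:2][C:9](=O)[O:8]1>>CC[C:3](c1cccc(Cl)c1)=[CH2:2].O=[C:9]=[O:8]`, the bonds to break are C2-C9 and C3-O8, and the bonds to make are the double bonds of C2-C3 and O8-C9. The step drawn here, read from left to right, is a loss of carbon dioxide from a beta-lactone ([2+2] cycloreversion to an alkene). What do you have on the left? You have a four-membered ring, and you can walk it as C3, C2, C9, O8 and back to C3. C9 is the carbonyl carbon of the lactone, with a second oxygen doubly bonded to it outside the ring, and O8 is the ring oxygen. C2 is a methylene carbon with two hydrogens. What sits at C3? It bears an ethyl group and a phenyl ring with chlorine in the meta position, and with C2 and O8 that makes four different partners: C3 is a stereocentre as drawn. And on the right? You have two molecules. C2 is the methylene end of a terminal alkene, and C3 is its other end, now a stereocentre no longer. C9 is the central carbon of carbon dioxide, with O8 as one of its two oxygens.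

A barrier is counted from the reactant at its lowest located minimum; the structures are the gas-phase ones throughout, and a solvent model is laid on them in single-point calculations; the level is B3LYP-D3(BJ)/def2-SVP throughout, and the kind of energy is electronic. This step has a barrier of 33.2 kcal/mol in the gas phase and one of 27.5 kcal/mol in a conductor-like polarizable continuum model of acetonitrile: the change of medium shifts the barrier by -5.7 kcal/mol. Taking the 172 counted steps of the class together, the median shift of the barrier is -4.1 kcal/mol; eight of ten lie between -6.8 kcal/mol and -0.6 kcal/mol; this step belongs to those counted and lies within that span. Turning to a further step of this class, take 4.1 kcal/mol off the value in the gas phase, and the result estimates that step's barrier in the conductor-like model of acetonitrile, in most cases within 3.5 kcal/mol (so far does the span reach from its median); the margin takes up the spread of the shift: how near a continuum model comes to a real solvent is another matter; with 3.5 kcal/mol of margin on 4.1 kcal/mol, eight cases of ten share the sign of the shift, while its size runs from -6.8 kcal/mol to -0.6 kcal/mol. With this step's own numbers the rule reads 33.2 kcal/mol less 4.1 kcal/mol, or 29.1 kcal/mol, and the calculation in the conductor-like model of acetonitrile has 27.5 kcal/mol, a distance of 1.6 kcal/mol, inside the margin; without the 4.1 kcal/mol of the rule the gap is 5.7 kcal/mol.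

How often such an estimate holds was counted on some computed cases of the class; for further cases it may hold less often.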